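Trust nothing yet but the drawing, and read that atom by atom: `[N-:5]=[N+:9]=[O:6].COC(OC)/[CH:7]=[CH:4]\C>>COC(OC)[C@H:7]1[O:6][N:9]=[N:5][C@H:4]1C`

Take the alkene side. C7 and C4 share the double bond, and each of them carries one hydrogen and one substituent. C4 bears a methyl group. C7 bears a carbon with two methoxy groups on it, which places those methoxy groups one atom away from C7, and neither of them touches a bond that changes. Now the other partner: a chain of three atoms, with N9 in the middle, N5 at one end and O6 at the other. N9 carries the formal plus charge and N5 the formal minus charge. O6 has no formal charge and is bonded to N9 alone. Neither end of the chain bears a substituent.

Hold the two sides of the drawing against each other. O6, N9, N5, C4 and C7 make up a ring of five atoms in the drawn product. O6 is bonded to C7, the carbon with the methoxy-bearing group, and N5 to C4, the carbon with the methyl group. Two bonds form, O6-C7 and N5-C4. C7-C4 drops to a single bond, and O6-N9 drops to a single bond.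

As drawn, from left to right, this step is a 1,3-dipolar cycloaddition of nitrous oxide to an alkene.

The height and the place of the transition state remain to be tested. Two conventions come along for that test. Unless something else is named, barriers are counted from the complex of the two partners and given in electronic energy, in the gas phase, at B3LYP-D3(BJ)/def2-SVP. By bond order is meant the Wiberg bond order in the IAO basis, by charge the IAO charge.

Keep both pairs in view: O6 with C7, N5 with C4. What do O6-C7 and N5-C4 measure at a point close to the outset? Once 3% of the stretch of the path in which the bonds change lies behind, the electronic energy at B3LYP-D3(BJ)/def2-SVP in the gas phase has come to 16.2 kcal/mol above the complex of the two partners; O6-C7 measures 2.44 Å (bond order 0.05), N5-C4 measures 2.44 Å (0.06).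

Where does the transition state lie? The transition state is reached at 47% of the stretch of the path in which the bonds change.

And how high does it stand? The calculation gives a 29.1 kcal/mol barrier above the complex of the two partners, in electronic energy at B3LYP-D3(BJ)/def2-SVP in the gas phase, set beside a 32.7 kcal/mol barrier above the complex of the two partners, in electronic energy at ωB97M-V/def2-TZVP//B3LYP-D3(BJ)/def2-SVP in the gas phase.

How far have O6-C7 and N5-C4 come at that saddle point, on average, by bond order? The two forming bonds have made 41% of their change in bond order at the transition state, on average: by that measure (under 40% early, over 60% late) it is central; where it lies on the way, in per cent of the stretch, is another measure.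

Beyond the transition state, what do O6-C7 and N5-C4 measure? Once 73% of the stretch of the path in which the bonds change lies behind, the electronic energy at B3LYP-D3(BJ)/def2-SVP in the gas phase has come to 20.5 kcal/mol above the complex of the two partners; O6-C7 measures 1.84 Å (bond order 0.63), N5-C4 measures 1.72 Å (0.77).

Yet at 73% of that stretch the path is not yet at its end: the energy there lies 21.1 kcal/mol above the minimum at the product end of the path. The calculation arrives at a reaction energy that comes to -0.6 kcal/mol between the minima at the two ends of the path, in electronic energy at B3LYP-D3(BJ)/def2-SVP in the gas phase.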